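The forecaster thought first that nothing in the drawn structures would offer a cheap route. The reactant `C[C:3](C)([O:5]O)[C:2](N)=[O:7]` carries a hydroperoxy group on C3, which also bears two methyl groups, and next to it stands the amide carbon C2 with its carbonyl oxygen O7. The product `C[C:3]1(C)[O:7][C@:2]1(N)[O:5]O` has a three-membered ring of C2, C3 and O7, and the hydroperoxy group now stands on C2 beside the amino group. On the way C2-O5 forms, C3-O7 forms, C3-O5 breaks, and C2-O7 drops to a single bond.

How high would the climb be? The forecaster reasoned that the amide carbon would be a poor place for an incoming oxygen on account of its conjugation with nitrogen. It reasoned that O5 would have to bridge the two carbons while O7 would have to reach C3 through a tight three-centre arrangement. The methyl groups on C3 and the amino group on C2 were expected to give some help. The forecaster judged that this help would not make up for the lost conjugation of the amide. The barrier was therefore expected to be very high.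

Where on the path would the saddle point lie? The forecaster expected a product well above the reactant, and it reasoned that this would push the transition state toward the product side. The old bond from C3 to O5 was expected to be stretched substantially there, and the new bond from C2 to O5 was expected to be long still.

What does the geometry look like in the calculation? The reacting atoms form a ring of four atoms at the transition state. The departing oxygen starts with C3-O5 measuring 1.42 Å at the reactant end of the path, and the optimised saddle point has C3-O5 measuring 2.35 Å at the transition state. The forecast of 1.90 Å for C3-O5 came out 0.45 Å too short.

Then the bond that takes O5 up. The same structure shows C2-O5 measuring 1.56 Å, against C2-O5 measuring 1.41 Å at the product end of the path. On this distance, the blind forecast of 2.00 Å for C2-O5 at the transition state came out 0.44 Å too long.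

The ring closure remains. At this bond the saddle point has C3-O7 measuring 2.24 Å, and the finished ring has C3-O7 measuring 1.48 Å at the product end of the path.

What does the climb cost? For everything that concerns energy, the level is ωB97M-V/def2-TZVP//B3LYP-D3(BJ)/def2-SVP in the gas phase and the energies are given in electronic energy, unless something else is named; a barrier is counted from the minimum at the reactant end of the path. The rearrangement meets a 71.7 kcal/mol barrier in electronic energy above the minimum at the reactant end of the path at ωB97M-V/def2-TZVP//B3LYP-D3(BJ)/def2-SVP in the gas phase. The blind forecast of 55.0 kcal/mol for the barrier in electronic energy above the minimum at the reactant end of the path at ωB97M-V/def2-TZVP//B3LYP-D3(BJ)/def2-SVP in the gas phase came out 16.7 kcal/mol too low. The product end gives a reaction energy in electronic energy between the minima at the two ends of the path at ωB97M-V/def2-TZVP//B3LYP-D3(BJ)/def2-SVP in the gas phase that comes to 34.2 kcal/mol.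

How far have the bonds come at the top? A word on the quantities used: the charges are IAO charges and the bond orders are of Wiberg's kind, in the IAO basis, at B3LYP-D3(BJ)/def2-SVP. For the bond to the leaving oxygen, C3-O5 stands at 85% of its change in bond order at the transition state. For the two new bonds, C2-O5 stands at 71% of its change in bond order, and C3-O7 stands at 24% of its change in bond order. Over the whole set, the three forming and breaking bonds have made 60% of their change in bond order on average. As to the place of the saddle point on the path, the blind forecast that the transition state would be late holds: this is a late transition state.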